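Start at the reactant end, where every bond stands as drawn on the left: `CC[C:6](CC)=[O+:4][O-:2].N#CCC[NH2:8]>>CC[C:6](CC)([O:4][OH:2])[NH:8]CCC#N`. Left side, carbonyl oxide: C6 carries two ethyl groups and a double bond to O4, O4 carries a formal plus charge and is joined to O2, and O2 carries a formal minus charge. Other molecule: N8 bears two hydrogens, one of them named H8, and a chain of two methylene groups that ends in the cyano group.

The step drawn here, read from left to right, is an addition of an N-H bond across a carbonyl oxide.

Right side: C6 now holds O4, N8 and both ethyl groups, O4 is joined to O2, and O2 carries the former H8. N8 keeps the chain and its second hydrogen. Reading the two sides against each other, C6-N8 forms, O2-H8 forms and N8-H8 breaks. C6-O4 drops to a single bond. So H8 has to move from N8 to O2 in the same step that joins N8 to C6. Two things stay open: where the transition state lies on the path, and how the bonds change against each other.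

Conventions for these notes: unless something else is named, barriers are counted from the complex of the two partners and given in electronic energy, in the gas phase, at B3LYP-D3(BJ)/def2-SVP. Also, by bond order is meant the Wiberg bond order in the IAO basis, by charge the IAO charge.

The atoms to keep an eye on are C6, N8, O2 and H8, and the three bonds among them are C6-N8, O2-H8 and N8-H8. Once 1% of the stretch of the path in which the bonds change lies behind, the electronic energy at B3LYP-D3(BJ)/def2-SVP in the gas phase has come to 3.6 kcal/mol above the complex of the two partners; C6-N8 measures 2.44 Å (bond order 0.11), O2-H8 measures 2.04 Å (0.06), N8-H8 measures 1.03 Å (0.86).

Where on the stretch does the transition state lie? The transition state comes at 39% of the stretch of the path in which the bonds change. How high is that point? The climb comes out as a 5.7 kcal/mol barrier in electronic energy above the complex of the two partners at B3LYP-D3(BJ)/def2-SVP in the gas phase. Next to it stands a 5.8 kcal/mol barrier in electronic energy above the complex of the two partners at ωB97M-V/def2-TZVP//B3LYP-D3(BJ)/def2-SVP in the gas phase.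

And how far along are the bonds at that saddle point, early or late? Early or late is judged here by the bond orders: on average the three forming and breaking bonds have come 20% of their way at the transition state (early under 40%, late over 60%), which makes it early; the place on the way, in per cent of the stretch, is a second measure. How do the three bonds stand against one another there? C6-N8 is further along than O2-H8 at the transition state, and at the transition state, N8-H8 is less advanced than C6-N8.

Now the whole path: do C6-N8 and N8-H8 change together or one after the other? Along the path N8-H8 lags behind C6-N8. Where does each of these two bonds reach the midpoint of its change? C6-N8 reaches half of its change at 51% of the stretch of the path in which the bonds change, and N8-H8 reaches half of its change at 72% of that stretch. And the two bonds to H8, O2-H8 and N8-H8? Along the path O2-H8 and N8-H8 change together. Along the path the bonds change in one stage.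

Back to C6-N8, O2-H8 and N8-H8 for a second look. Once 74% of the stretch of the path in which the bonds change lies behind, the electronic energy at B3LYP-D3(BJ)/def2-SVP in the gas phase has come to 4.3 kcal/mol below the complex of the two partners; C6-N8 measures 1.69 Å (bond order 0.79), O2-H8 measures 1.25 Å (0.48), N8-H8 measures 1.32 Å (0.42). The point at 74% of that stretch is not the path's end: its energy stands 24.8 kcal/mol above the minimum at the product end of the path. The calculation gives a reaction energy that comes to -29.1 kcal/mol in electronic energy between the minima at the two ends of the path at B3LYP-D3(BJ)/def2-SVP in the gas phase.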